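`CC(C)[C@H:1]([CH2:4][CH:5]=[CH2:3])[CH:8]=[CH2:6]>>CC(C)/[CH:1]=[CH:8]\[CH2:6][CH2:3][CH:5]=[CH2:4]`

`CS[C@H:1]([CH2:4][CH:5]=[CH2:3])[CH:8]=[CH2:6]>>CS/[CH:1]=[CH:8]\[CH2:6][CH2:3][CH:5]=[CH2:4]`

The two reactions shown share their class: either one, taken from left to right as drawn, is a Cope rearrangement.

The isopropyl member, drawn first, and the methylthio member, drawn second, have the same six reacting carbons. On each left-hand side, C1 carries a vinyl arm, with its double bond between C8 and C6, and an allyl arm, with C4 joined to C5 and a double bond between C5 and C3. Each right-hand side is an open chain in the sequence C1, C8, C6, C3, C5, C4. C3-C6 forms as a new single bond, and C4-C1 breaks. C5-C4 rises to a double bond, and so does C1-C8. C3-C5 and C8-C6 each drop to a single bond. The one group changed is the group on C1: isopropyl in the isopropyl member, methylthio in the methylthio member. On both sides it sits on an atom whose bonds change: on the left, on the carbon that holds C4-C1; on the right, on one end of C1-C8.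

Either member's reaction energy is a difference between the reactant and the product, each at its lowest located minimum: right-hand side less left-hand side; two reaction energies within 1.0 kcal/mol of each other are too close to call; otherwise the more negative one is named as the lower; the four numbers rest on the structures optimised at B3LYP-D3(BJ)/def2-SVP; gas phase and electronic energy are common to the four reaction energies.

The reaction energies at B3LYP/def2-SVP are -4.0 kcal/mol (the isopropyl member) and -2.7 kcal/mol (the methylthio member), so that the isopropyl member lies 1.3 kcal/mol lower.

At B3LYP-D3(BJ)/def2-SVP, -1.4 kcal/mol is computed as the reaction energy of the isopropyl member, -1.8 kcal/mol as that of the methylthio member, 0.4 kcal/mol from each other: no lower member is named.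

On paper, the methylthio member's reaction forwards and the isopropyl member's backwards add up to an exchange, whose energy is the methylthio member's reaction energy less the isopropyl member's.

The shifts from B3LYP/def2-SVP to B3LYP-D3(BJ)/def2-SVP are +2.6 kcal/mol (the isopropyl member) and +0.9 kcal/mol (the methylthio member): the difference goes from +1.3 kcal/mol to -0.4 kcal/mol, a change of 1.7 kcal/mol.

For 249 pairs from 192 reactions of the class, 0.9 kcal/mol is the median size of a difference's change, 1.2 kcal/mol that of a reaction energy's shift; in eight pairs out of ten the change is 1.7 kcal/mol or less; of 201 pairs with a lower member at B3LYP/def2-SVP, that member is still the lower at B3LYP-D3(BJ)/def2-SVP in 160, the other one in 2, and the call is too close in 39; this pair was itself counted.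

In the case of one more pair from this class, the difference at B3LYP/def2-SVP serves as the estimate at B3LYP-D3(BJ)/def2-SVP, to within 1.7 kcal/mol eight times out of ten; in 160 of the 201 ranked pairs the lower member stays the same; one reaction energy alone shifts by 1.2 kcal/mol in the median, more than the 0.9 kcal/mol of a difference but short of double; the accuracy of either level is not what these counts test.

The rule, applied to this pair, misses by 1.7 kcal/mol, within the 1.7 kcal/mol allowed; the ranking that can be given at B3LYP/def2-SVP, with the isopropyl member lower, is too close to call at B3LYP-D3(BJ)/def2-SVP.

How often such an estimate holds was counted on some computed cases of the class; for further cases it may hold less often.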